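What changes between the two sides of `[CH2:2]=[O+:1][O-:8].C[C:3](c1ccccc1)=[CH2:5]>>C[C@:3]1(c2ccccc2)[O:8][O:1][CH2:2][CH2:5]1`, bond by bond?

Two bonds have to be made: C2-C5 and O8-C3. No bond is lost outright, but C2-O1 drops to a single bond, and C5-C3 drops to a single bond. The step drawn here, read from left to right, is a 1,3-dipolar cycloaddition of a carbonyl oxide to an alkene.

On the left stand two separate molecules. The carbonyl oxide is an open chain of three heavy atoms, with C2 at one end, O8 at the other and O1 in the middle. As drawn, O1 carries a formal positive charge and O8 a formal negative charge, and C2 is a methylene end. The alkene is neutral, with C5 as its own methylene end and C3 as its substituted carbon, which carries a methyl group and a phenyl ring. The new bonds link the ends of the chain to the alkene carbons: methylene end to methylene end in C2-C5, and the negatively charged oxygen to the substituted carbon in O8-C3. On the right stands a single neutral molecule, a cyclic peroxide with a ring of five atoms. Both formal charges have gone from the drawing. C3 has become a stereocentre, and the product is drawn with one configuration at it.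

Both reaction energies are taken between the separate, relaxed molecules of the two sides, the reactant side's energy being taken off the product side's; in this class two molecules become one; geometries, harmonic frequencies and energies are all computed at B3LYP-D3(BJ)/def2-SVP in the gas phase; free energies are for ideal gases at 298.15 K, each species at 1 atm. This step's reaction energy is -67.8 kcal/mol in electronic energy and -50.1 kcal/mol in free energy: a correction of +17.7 kcal/mol. Two molecules end as one, so free motion has turned into vibration: the entropy term alone comes to +14.1 kcal/mol; zero-point energy and thermal enthalpy make up the other +3.6 kcal/mol of the correction. Over all 22,021 computed steps in which two molecules become one, whatever their class, none larger than 28 non-hydrogen atoms, the middle one of the corrections is +18.1 kcal/mol; four in five stay between +16.1 kcal/mol and +19.7 kcal/mol; for a step whose class is not counted, that gives: electronic reaction energy plus 18.1 kcal/mol, margin 2.0 kcal/mol. That count is mostly of cycloadditions, though, and a whole class of any kind can lie outside its margin, often at about 15 kcal/mol. Counting this class alone, 241 steps give a median correction of +17.9 kcal/mol, four in five between +17.2 kcal/mol and +18.6 kcal/mol; the step told here stands inside that range. To estimate the reaction energy in free energy of a further step of this class, add 17.9 kcal/mol to its electronic reaction energy and allow 0.7 kcal/mol, that range's farthest reach from its median; neither margin says how accurate a reaction energy is at this level: each measures the spread of the correction. On this step the coarser rule gives -49.7 kcal/mol against -50.1 kcal/mol computed: 0.4 kcal/mol apart, inside the coarser rule's margin of 2.0 kcal/mol. With the class's median instead, -67.8 kcal/mol plus 17.9 kcal/mol makes -49.9 kcal/mol, 0.2 kcal/mol away from the computed -50.1 kcal/mol, inside the class's margin of 0.7 kcal/mol; on this step the class's rule is the closer of the two.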